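`C[S:1]CC1CCC1.C[CH:2](C)[Br:3]`

I start with the groups on the reacting atoms. S1 in `C[S:1]CC1CCC1` carries a methyl group and a cyclobutylmethyl group. C2 in `C[CH:2](C)[Br:3]` carries two methyl groups, one hydrogen and Br3. On the other side I draw `C[S@+:1](CC1CCC1)[CH:2](C)C` and `[Br-:3]`. The step drawn here, read from left to right, is a bimolecular alkylation of a sulfide by an alkyl halide to a sulfonium salt. S1-C2 forms. C2-Br3 breaks. Two neutral molecules go in, and a cation and an anion come out. S1 ends with three carbon neighbours and a positive charge. That is all the drawing gives me.

How high should the climb be? The forecaster reasoned that the two methyl groups on C2 would raise the barrier above a primary case. It thought that bromide would be a good leaving group. It argued that sulfur would tolerate the branched carbon better than a first-row atom would. And how far should the step go? The forecaster reasoned that the new bond would be somewhat weaker than the broken one. It expected the continuum to make up for the charge separation only in part. It concluded that the products should lie above the reactants.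

Now I need energies. Energies are given in electronic energy at ωB97M-V/def2-TZVP//B3LYP-D3(BJ)/ma-def2-SVP (with p functions on hydrogen) in a conductor-like polarizable continuum model of acetonitrile, unless something else is named, and a barrier is counted from the separated molecules; the geometries were optimised in that medium too. I take the barrier first. The calculation finds a barrier in electronic energy above the separated molecules at ωB97M-V/def2-TZVP//B3LYP-D3(BJ)/ma-def2-SVP (with p functions on hydrogen) in a conductor-like polarizable continuum model of acetonitrile that comes to 19.3 kcal/mol. The blind forecast of 23.0 kcal/mol for the barrier in electronic energy above the separated molecules at ωB97M-V/def2-TZVP//B3LYP-D3(BJ)/ma-def2-SVP (with p functions on hydrogen) in a conductor-like polarizable continuum model of acetonitrile came out 3.7 kcal/mol too high.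

That is one kind of energy. I go through the others in turn, and I keep the saddle point where it is. Next comes a barrier in electronic energy with zero-point energy above the separated molecules at ωB97M-V/def2-TZVP//B3LYP-D3(BJ)/ma-def2-SVP (with p functions on hydrogen) in a conductor-like polarizable continuum model of acetonitrile that comes to 19.0 kcal/mol. Then I write down a barrier in enthalpy above the separated molecules at ωB97M-V/def2-TZVP//B3LYP-D3(BJ)/ma-def2-SVP (with p functions on hydrogen) in a conductor-like polarizable continuum model of acetonitrile that comes to 19.6 kcal/mol. The free energy brings a barrier in free energy (harmonic, 1 atm) above the separated molecules at ωB97M-V/def2-TZVP//B3LYP-D3(BJ)/ma-def2-SVP (with p functions on hydrogen) in a conductor-like polarizable continuum model of acetonitrile that comes to 29.0 kcal/mol. With the other treatment of the low modes I note a barrier in free energy (low modes after Grimme, 1 atm) above the separated molecules at ωB97M-V/def2-TZVP//B3LYP-D3(BJ)/ma-def2-SVP (with p functions on hydrogen) in a conductor-like polarizable continuum model of acetonitrile that comes to 30.9 kcal/mol.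

One more choice remains. The standard state of a dissolved species fixes the concentration at which its free energy is counted. Changing it, I reach a barrier in free energy (harmonic, 1 M) above the separated molecules at ωB97M-V/def2-TZVP//B3LYP-D3(BJ)/ma-def2-SVP (with p functions on hydrogen) in a conductor-like polarizable continuum model of acetonitrile that comes to 27.1 kcal/mol. The low-mode version of that gives a barrier in free energy (low modes after Grimme, 1 M) above the separated molecules at ωB97M-V/def2-TZVP//B3LYP-D3(BJ)/ma-def2-SVP (with p functions on hydrogen) in a conductor-like polarizable continuum model of acetonitrile that comes to 29.0 kcal/mol.

I return to the bare electronic energy and change only the functional and the basis. With the saddle point and the minima on both sides kept as optimised at B3LYP-D3(BJ)/ma-def2-SVP (with p functions on hydrogen), the barrier in electronic energy above the separated molecules in a conductor-like polarizable continuum model of acetonitrile comes to 12.1 kcal/mol at B3LYP-D3(BJ)/ma-def2-SVP (with p functions on hydrogen), 13.1 kcal/mol at B3LYP-D3(BJ)/def2-TZVP, 19.7 kcal/mol at ωB97X-D/def2-TZVP and 19.3 kcal/mol at ωB97M-V/def2-TZVP.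

The medium comes last. Going from the gas phase to a conductor-like polarizable continuum model of dichloromethane at B3LYP-D3(BJ)/ma-def2-SVP (with p functions on hydrogen), both on the geometries optimised in a conductor-like polarizable continuum model of acetonitrile, in electronic energy, lowers the barrier, counted from the separated molecules, by 8.4 kcal/mol. I move to the next medium, and going from the gas phase to a conductor-like polarizable continuum model of acetonitrile at B3LYP-D3(BJ)/ma-def2-SVP (with p functions on hydrogen), both on the geometries optimised in a conductor-like polarizable continuum model of acetonitrile, in electronic energy, lowers the barrier, counted from the separated molecules, by 9.5 kcal/mol. The third medium completes the set: going from the gas phase to a conductor-like polarizable continuum model of water at B3LYP-D3(BJ)/ma-def2-SVP (with p functions on hydrogen), both on the geometries optimised in a conductor-like polarizable continuum model of acetonitrile, in electronic energy, lowers the barrier, counted from the separated molecules, by 9.7 kcal/mol.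

Where does the step lead? I finish on the reaction energy. The path has a -10.5 kcal/mol reaction energy in electronic energy between the minima at the two ends of the path at B3LYP-D3(BJ)/ma-def2-SVP (with p functions on hydrogen) in a conductor-like polarizable continuum model of acetonitrile. It also has a -10.2 kcal/mol reaction energy in electronic energy between the minima at the two ends of the path at ωB97M-V/def2-TZVP//B3LYP-D3(BJ)/ma-def2-SVP (with p functions on hydrogen) in a conductor-like polarizable continuum model of acetonitrile. The two sides show a -7.0 kcal/mol reaction energy in electronic energy between the separate, relaxed molecules of the two sides at ωB97M-V/def2-TZVP//B3LYP-D3(BJ)/ma-def2-SVP (with p functions on hydrogen) in a conductor-like polarizable continuum model of acetonitrile. The blind forecast of 5.0 kcal/mol for the reaction energy in electronic energy between the separate, relaxed molecules of the two sides at ωB97M-V/def2-TZVP//B3LYP-D3(BJ)/ma-def2-SVP (with p functions on hydrogen) in a conductor-like polarizable continuum model of acetonitrile came out 12.0 kcal/mol too high.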